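`CC(=O)OC[C:6](=[O:4])[CH:5]=[C:7]=[O:8].[CH:2]#[CH:10]>>CC(=O)OC[c:6]1[o:4][cH:2][cH:10][c:7](=[O:8])[cH:5]1`

`C[C:6](=[O:4])[CH:5]=[C:7]=[O:8].[CH:2]#[CH:10]>>C[c:6]1[o:4][cH:2][cH:10][c:7](=[O:8])[cH:5]1`

The two reactions shown share their class: either one, taken from left to right as drawn, is a [4+2] cycloaddition of an alpha-oxoketene with an alkyne to a 4H-pyran-4-one.

The single change between the two structures is the group on C6: an acetoxymethyl group in the acetoxymethyl member, a methyl group in the methyl member. On the left-hand side of each reaction stand two molecules. One is the alpha-oxoketene, in which C6 is double-bonded to O4 and single-bonded to C5, C5 is double-bonded to C7, and C7 is double-bonded to O8. The other is the alkyne, whose carbons C2 and C10 share a triple bond. On the right-hand side stands one molecule, a six-membered ring of O4, C2, C10, C7, C5 and C6, with O8 on C7. In both members the right-hand side has two bonds that the left-hand side lacks: O4-C2 and C7-C10. No pair of bonded atoms on the left-hand side is parted on the right-hand side. O4-C6 drops to a single bond, C5-C7 drops to a single bond, C2-C10 goes from a triple to a double bond, and C6-C5 rises to a double bond. The varied group stands directly on C6, an atom whose bonds change: on the left-hand side on the carbonyl carbon, on the right-hand side on the ring carbon between O4 and C5.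

A difference of 1.0 kcal/mol or less is too close to call; above that, the lower reaction energy is the more negative or less positive one; a reaction energy is, for both members, the difference between the separate, relaxed molecules of the two sides, left-hand side subtracted from right-hand side; the reaction energies compared come from the single level B3LYP-D3(BJ)/def2-SVP, for the gas phase; the same structures, optimised at B3LYP-D3(BJ)/def2-SVP, are used for both kinds of energy, and the harmonic frequencies come from that level; a molecule's zero-point-corrected energy takes in, beside the electronic energy, the energy that its harmonic vibrations keep at absolute zero.

In electronic energy, -61.4 kcal/mol is computed as the reaction energy of the acetoxymethyl member, -65.0 kcal/mol as that of the methyl member: a difference of 3.6 kcal/mol, and the methyl member lies lower.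

In the zero-point-corrected energy the acetoxymethyl member shows a reaction energy of -55.1 kcal/mol, the methyl member one of -58.5 kcal/mol; the difference comes to 3.4 kcal/mol, and the lower value belongs to the methyl member.

The difference, the methyl member's reaction energy less the acetoxymethyl member's, is what a formal exchange would cost or give: the methyl member's reaction forwards together with the acetoxymethyl member's backwards.

The step from electronic energy to the zero-point-corrected energy changes the reaction energy of the acetoxymethyl member by +6.3 kcal/mol and that of the methyl member by +6.5 kcal/mol; the difference was -3.6 kcal/mol and becomes -3.4 kcal/mol: a change of 0.2 kcal/mol.

From 229 reactions of this class 333 pairs were formed and counted: the median shift of a reaction energy is 5.6 kcal/mol in size, the median change of a difference 0.1 kcal/mol; eight in ten differences change by 0.3 kcal/mol or less; a lower member can be named in electronic energy in 217 pairs: in the zero-point-corrected energy the same member is lower in 214, the other in none, and the call is too close in 3; this pair was itself counted.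

If the pair is a new one of this class, the difference in the zero-point-corrected energy can be put equal to the one in electronic energy, a rule that is off by 0.3 kcal/mol or less eight times out of ten; of the 217 ranked pairs the ranking survives in 214; the 0.1 kcal/mol of a difference compares with 5.6 kcal/mol for a reaction energy on its own: at least double; agreement between the two settings is counted; the accuracy of the harmonic treatment is a separate matter.

This pair's own difference changes by 0.2 kcal/mol between the two settings, within the rule's 0.3 kcal/mol; the ranking is the same both times: the methyl member lies lower in electronic energy and in the zero-point-corrected energy.

How often such an estimate holds was counted on some computed cases of the class; for further cases it may hold less often.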